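Notes on one step, drawn as `CC1C[CH2:2][C:6]1=O.C[CH:3]=[CH2:8]>>CC1C[CH2:2][CH:3](C)[CH2:8][C:6]1=O`.

The forecaster pictured a ring expansion in which the alkene would slot into the ring bond next to the carbonyl. Partner A is `CC1C[CH2:2][C:6]1=O`, which bears C2 and C6, and partner B is `[CH2:8]=[CH:3]C`, which bears C3 and C8. Reading the drawing: partner A is a ring of four carbons, with the carbonyl on C6, the methylene C2 bonded to C6, and a methyl on the other ring carbon next to C6. In partner B, C3 carries the methyl and C8 is the terminal methylene. In the product C3 is bonded to C2, C8 is bonded to C6, and the ring has six atoms. So C2-C6 breaks, C3-C2 and C8-C6 form, and C3-C8 drops to a single bond.

The forecaster counted four electrons in play, from the breaking ring bond and the alkene double bond. It reasoned that a concerted path of this kind would get no help from orbital symmetry. It expected part of that cost to be offset by the opening of the four-membered ring and by the polarity of the carbonyl. C6 should be a good acceptor for the terminal alkene carbon C8. The forecaster concluded that the barrier would remain that of a forbidden insertion, tempered by those two effects.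

The methyl on C3 should support positive or radical character at that carbon. The forecaster reasoned that C8-C6 would form first and leave charge or spin on C3. It expected C3-C2 to be still long at the transition state, clearly the longest of the three distances. C2-C6 was expected to be stretched past a normal single bond and to stay uncleaved. The forecaster concluded that this mix would put the geometry roughly midway between complex and product. It judged the transition state to be central.

Now the calculation. The saddle point has a single imaginary frequency of 779i cm-1. Of the stretching of the three forming and breaking bonds in the imaginary mode, C2-C6 makes up 52%. The optimised structure has a C3-C2 distance of 2.41 Å at the transition state. The forecast of 2.45 Å for C3-C2 is 0.04 Å longer than the calculated value and counts as a hit. The ring bond starts from a C2-C6 distance of 1.53 Å at the reactant end of the path and stands at a C2-C6 distance of 1.88 Å at the transition state. On C2-C6, the forecast of 2.15 Å for C2-C6 is 0.27 Å longer than the calculated value. The remaining forming bond comes in at a C8-C6 distance of 1.72 Å, set against a C8-C6 distance of 1.51 Å at the product end of the path.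

How far has each bond come? Charges are IAO charges and bond orders are Wiberg bond orders in the IAO basis, at B3LYP-D3(BJ)/def2-SVP. The bond order of C8-C6 at the transition state, 0.65, is larger than that of C3-C2, 0.19. The ring bond keeps a bond order of 0.59 for C2-C6 at the transition state, and the old alkene bond keeps a bond order of 1.23 for C3-C8. C3-C2 stands at 19% of its change in bond order, C8-C6 stands at 66% of its change in bond order, and C2-C6 stands at 39% of its change in bond order. On average the three forming and breaking bonds stand at 42% of their change in bond order. As for the look of the saddle point, the blind forecast that the transition state would be central holds: the transition state is central. Along the path the bonds change in one stage, and along the path C8-C6 changes before C3-C2.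

How much charge has crossed between the partners? Partner A has taken up 0.25 e of charge at the transition state, and partner B has given up 0.25 e of charge at the transition state. On the frontier orbitals, the gap from the HOMO of partner A to the LUMO of partner B at B3LYP-D3(BJ)/def2-SVP, 7.1 eV, is larger than the gap from the HOMO of partner B to the LUMO of partner A at B3LYP-D3(BJ)/def2-SVP, 6.3 eV.

Next, the energies, where barriers are counted from the complex of the two partners; unless something else is named they are given in electronic energy, in the gas phase, at M06-2X/def2-TZVP//B3LYP-D3(BJ)/def2-SVP. The electronic distortion energy of partner A at B3LYP-D3(BJ)/def2-SVP in the gas phase, 43.6 kcal/mol, is larger than that of partner B, 12.7 kcal/mol. Once distorted, the two partners meet with an electronic interaction energy of -5.0 kcal/mol between the two distorted partners at the transition state at B3LYP-D3(BJ)/def2-SVP in the gas phase. The step as a whole carries a reaction energy of -41.0 kcal/mol in electronic energy between the minima at the two ends of the path at M06-2X/def2-TZVP//B3LYP-D3(BJ)/def2-SVP in the gas phase. For the climb itself, on the geometries optimised at B3LYP-D3(BJ)/def2-SVP, the saddle point's and those of the minima on both sides, the barrier in electronic energy above the complex of the two partners in the gas phase comes to 56.2 kcal/mol at B3LYP-D3(BJ)/def2-SVP, 58.5 kcal/mol at ωB97M-V/def2-TZVP and 57.4 kcal/mol at M06-2X/def2-TZVP. The blind forecast of 50.0 kcal/mol for the barrier in electronic energy above the complex of the two partners at M06-2X/def2-TZVP//B3LYP-D3(BJ)/def2-SVP in the gas phase lies 7.4 kcal/mol under the calculated value.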